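What can `C[C:6]1([CH3:1])C[C@@H:5]1[CH3:7]` do when its three-membered ring opens, and how do the two routes compare?

Start with what is drawn. C6 is a ring carbon that carries two methyl groups, and one of them is C1, which bears H1. Its ring neighbour C5 carries one hydrogen and one methyl group, C7, which bears H7. The third ring atom is a plain methylene, and the bond between C5 and C6 is the ring bond that will open.

Two paths start from here. Path 1 is `C[C:6]1([CH3:1])C[C@@H:5]1[CH3:7]>>C[C:6](C[CH2:5][CH3:7])=[CH2:1]`, and path 2 is `C[C:6]1([CH3:1])C[C@@H:5]1[CH3:7]>>C[C:6](C[CH:5]=[CH2:7])=[CH2:1].[H][H]`. Both paths break C5-C6, C1-H1 and C7-H7, and on both C6-C1 rises to a double bond. They part over where H1 and H7 end up. On path 1, C7-H1 forms and C5-H7 forms, and this gives `[CH2:1]=[C:6](C)C[CH2:5][CH3:7]`. On path 2, H7-H1 forms and C7-C5 rises to a double bond, and this gives `C=CCC(=C)C` and `[H][H]`. On each path the reacting atoms form a ring of six atoms at the transition state.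

What would one expect from the structures alone? The forecaster reasoned that path 2 would be one shift of three electron pairs around that ring. It expected that H1 and H7 could approach each other while C5-C6 stretched. The forecaster thought that path 1 would be a double hydrogen migration, with both bridges present in one contorted transition state. The forecaster judged that the gain from forming a single alkene would be lost by the transition state. The forecaster expected that path 2 would have the lower barrier, and it guessed the size of the gap too.

Unless something else is named, an energy here is an electronic energy at ωB97M-V/def2-TZVP on geometries from B3LYP-D3(BJ)/def2-SVP in the gas phase, and a barrier is counted from the minimum at the reactant end of the path. The blind forecast that path 2 would have the lower barrier holds: the barrier in electronic energy above the minimum at the reactant end of the path at ωB97M-V/def2-TZVP//B3LYP-D3(BJ)/def2-SVP in the gas phase on path 2, 74.7 kcal/mol, is lower than that on path 1, 96.7 kcal/mol. As for the size of the gap, the blind forecast of 12.0 kcal/mol for the gap by which path 2 would lie below the other, both barriers taken in electronic energy above the minimum at the reactant end of the path at ωB97M-V/def2-TZVP//B3LYP-D3(BJ)/def2-SVP in the gas phase, came out 10.0 kcal/mol too small.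

Now let us walk into each saddle point, one at a time. By bond order is meant the Wiberg bond order in the IAO basis, by charge the IAO charge, at B3LYP-D3(BJ)/def2-SVP. Take the double migration of path 1 and look at its geometry. In the calculation one finds 1.97 Å for C7-H1 and 1.25 Å for C5-H7 and 1.16 Å for C1-H1 and 2.12 Å for C5-C6 and 1.41 Å for C7-H7 at the transition state of path 1. H1 is the hydrogen in transit from C1 to C7, and C1-H1 and C7-H1 are about equally far along at the transition state of path 1. H7 is in transit from C7 to C5, and C5-H7 is further along than C1-H1 at the transition state of path 1. For the ring bond, C5-C6 is further along than C1-H1 at the transition state of path 1. Placed on the path as a whole, the transition state of path 1 is central.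

Now path 2. The optimised structure has 0.95 Å for H7-H1 and 1.54 Å for C7-H7 and 2.13 Å for C5-C6 and 1.53 Å for C1-H1 at the transition state of path 2. Of the three bonds that break, at the transition state of path 2, C7-H7, C5-C6 and C1-H1 are about equally far along. Along the path as a whole, the transition state of path 2 is late.

The two hydrogens can also be set side by side by their charges. For H7 the calculation has a charge of 0.24 e on H7 at the transition state of path 1, and next to it stands a charge of 0.02 e on H7 at the transition state of path 2. For H1 it has a charge of 0.11 e on H1 at the transition state of path 1, and next to it stands a charge of 0.03 e on H1 at the transition state of path 2.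

What about the two ends of the paths? The reaction energy in electronic energy between the minima at the two ends of the path at ωB97M-V/def2-TZVP//B3LYP-D3(BJ)/def2-SVP in the gas phase on path 2, 34.3 kcal/mol, is higher than that on path 1, -4.2 kcal/mol.

Now put the two saddle points on the common zero. Side by side, the barrier in electronic energy above the minimum at the reactant end of the path at ωB97M-V/def2-TZVP//B3LYP-D3(BJ)/def2-SVP in the gas phase of path 2 lies 22.0 kcal/mol below that of path 1. Of these two routes, path 2 is favoured over path 1, of the paths computed.

A second pair of barriers can stand beside these, for you to compare. The calculation also holds an 89.3 kcal/mol barrier in electronic energy above the minimum at the reactant end of the path at B3LYP-D3(BJ)/def2-SVP in the gas phase on path 1. Next to it stands a 66.3 kcal/mol barrier in electronic energy above the minimum at the reactant end of the path at B3LYP-D3(BJ)/def2-SVP in the gas phase on path 2.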